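This case begins with what a forecaster could see before any calculation: the structures, the bonds that change, the level, the medium and the question asked. No energy, distance or charge from the calculation was available at that stage. The reaction as drawn is `CC(C)(CC#N)[S:1]C.C[C:9](=[O:7])[O:3][OH:5]>>CC(C)(CC#N)[S@@:1](C)=[O:5].C[C:9]([OH:7])=[O:3]`. The step drawn here, read from left to right, is an oxidation of a sulfide or thiophene at sulfur by a peracid. The barrier is computed for the neutral sulfide and the neutral peracid in the gas phase, so it gives no rate, and this step alone does not show how a sulfide compares with its sulfoxide. Of the two reactants, partner A is `C[S:1]C(C)(C)CC#N`, which bears S1, and partner B is `C[C:9](=[O:7])[O:3][OH:5]`, which bears O3, O5, H5, O7 and C9.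

The structures themselves fix the bookkeeping. S1 carries a methyl group and a tertiary carbon, and that carbon bears two methyl groups and a cyanomethyl arm. In the other reactant, C9 carries a methyl group, the doubly bound O7 and the singly bound O3, which is joined to O5, and O5 bears H5. As drawn, S1-O5 forms and H5-O7 forms, while O5-O3 breaks and O5-H5 breaks. On the product side, O3 is the doubly bound oxygen on C9, and O7 carries the former H5.

The forecaster reasoned that the tertiary carbon and the cyano group would each push the barrier a little above that of a simple dialkyl sulfide. The cyano group was expected to make the sulfur slightly less nucleophilic. The forecaster expected a strongly exergonic step, because a weak oxygen-oxygen bond would be traded for a strong sulfur-oxygen bond and a carbonyl-stabilised acid. The forecaster concluded that such a step with a soft, polarisable nucleophile should have an early transition state. S1-O5 would then still be long at that point. The proton relay was expected to trail the heavy-atom motion. H5 should remain bound to O5, with O5-H5 close to a normal hydroxyl length. The forecaster judged that the entropic cost of organising the partners would belong in the barrier above their complex.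

The calculated transition state has a single imaginary frequency of 320i cm-1. At the sulfur end, the optimised structure has an S1-O5 distance of 2.18 Å at the transition state. The forecast of 2.05 Å for S1-O5 is 0.13 Å shorter than the calculated value and counts as a hit. The sulfoxide has an S1-O5 distance of 1.53 Å at the product end of the path. The hydroxyl group of the peracid begins with an O5-H5 distance of 0.99 Å at the reactant end of the path. The transition state then has an O5-H5 distance of 1.00 Å at the transition state, and the forecast of 1.02 Å for O5-H5 is 0.02 Å longer than the calculated value and counts as a hit. The peroxide link appears with an O5-O3 distance of 1.43 Å at the reactant end of the path and an O5-O3 distance of 1.81 Å at the transition state. On the receiving side, the contact stands at an H5-O7 distance of 1.68 Å, and the acid has an H5-O7 distance of 1.01 Å at the product end of the path.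

Distances alone leave open how far each bond has come. By bond order is meant the Wiberg bond order in the IAO basis, by charge the IAO charge, at B3LYP-D3(BJ)/def2-SVP. On the heavy-atom side, S1-O5 stands at 36% of its change in bond order at the transition state, and O5-O3 stands at 46% of its change in bond order. On the hydrogen side, H5-O7 stands at 14% of its change in bond order, and O5-H5 stands at 4% of its change in bond order. The four forming and breaking bonds have made 25% of their change in bond order on average. The blind forecast that the transition state would be early holds: the transition state is early. Within the imaginary mode, S1-O5 makes up 50% of the stretching of the four forming and breaking bonds in the imaginary mode, and O5-O3 makes up 46% of the stretching of the four forming and breaking bonds in the imaginary mode.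

What passes between the partners comes next. In the calculation, partner A has given up 0.41 e of charge at the transition state, and partner B has taken up 0.41 e of charge at the transition state. The frontier orbitals give a matching direction: the gap from the HOMO of partner A to the LUMO of partner B at B3LYP-D3(BJ)/def2-SVP, 5.9 eV, is smaller than the gap from the HOMO of partner B to the LUMO of partner A at B3LYP-D3(BJ)/def2-SVP, 8.1 eV.

That leaves the energies. The setting, unless another is named: free energy (harmonic, 1 atm), ωB97M-V/def2-TZVP//B3LYP-D3(BJ)/def2-SVP, the gas phase, with a barrier measured from the complex of the two partners. Shaping the partners for the transition state comes at unequal cost: the electronic distortion energy of partner B at B3LYP-D3(BJ)/def2-SVP in the gas phase, 24.9 kcal/mol, is larger than that of partner A, 1.3 kcal/mol. The 1.3 kcal/mol of electronic energy to distort partner A, the 24.9 kcal/mol of electronic energy to distort partner B and the electronic interaction energy of -23.7 kcal/mol between them add up to the barrier of 2.5 kcal/mol in electronic energy above the separated molecules at B3LYP-D3(BJ)/def2-SVP in the gas phase. The climb from the complex comes to a barrier of 22.0 kcal/mol above the complex of the two partners, in free energy (harmonic, 1 atm) at ωB97M-V/def2-TZVP//B3LYP-D3(BJ)/def2-SVP in the gas phase. The blind forecast of 16.0 kcal/mol for the barrier in free energy (harmonic, 1 atm) above the complex of the two partners at ωB97M-V/def2-TZVP//B3LYP-D3(BJ)/def2-SVP in the gas phase lies 6.0 kcal/mol under the calculated value.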